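Which bonds change in `CO[C@H:1]1[C:3](=O)[CH:9]=[C:4]1c1cccc(F)c1>>CO/[CH:1]=[C:4](/c1cccc(F)c1)[CH:9]=[C:3]=O`, and what does each reacting carbon carry?

The bond that has to be broken is C3-C1, which joins the carbonyl carbon C3 to the methoxy-bearing carbon C1 in the four-membered ring of the reactant.

As drawn, from left to right, this step is an electrocyclic ring opening of a cyclobutenone to a vinylketene.

The bonds to be made are all between atoms that are already joined. C9-C4, the ring double bond, drops to a single bond. C4-C1 rises to a double bond. C3-C9 also rises to a double bond, and C3 then stands between two double bonds, one to C9 and one to its oxygen. In the product the atoms run as an open chain from C1 through C4 and C9 to C3 and its oxygen. C1 carries the methoxy group and one hydrogen; it is the stereocentre of the reactant and a doubly bonded carbon of the product. C4 carries the meta-fluorophenyl group, and C9 carries one hydrogen.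

All barriers rest on electronic energies from B3LYP-D3(BJ)/def2-SVP; a barrier is counted from the reactant at its lowest located minimum; a solvent model enters by single points alone, on the geometries optimised in the gas phase.

This step's barrier is 33.1 kcal/mol in the gas phase and 33.7 kcal/mol in a conductor-like polarizable continuum model of toluene, a shift of +0.6 kcal/mol with the change of medium.

In the class as counted, 919 steps, the barrier shifts by a median of +0.8 kcal/mol, in eight of ten steps by +0.3 kcal/mol to +1.1 kcal/mol; this step, itself counted, lies within that span.

With a further step of the class in view, to get the barrier in the conductor-like model of toluene, add 0.8 kcal/mol to the one in the gas phase, plus or minus 0.5 kcal/mol, the span's greatest distance from the median; such a margin leaves the continuum model's own error aside; at 0.5 kcal/mol the margin is over half of the median's 0.8 kcal/mol: the rule says which way the barrier shifts rather than how far.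

For the step at hand, 33.1 kcal/mol plus 0.8 kcal/mol gives 33.9 kcal/mol; the calculation in the conductor-like model of toluene gives 33.7 kcal/mol, and that leaves 0.2 kcal/mol, inside the margin; without the 0.8 kcal/mol of the rule the gap is 0.6 kcal/mol.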